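`CC(=O)[C:9]#[N+:2][S-:3].CCC[C:1]#[N:7]`

An acetyl group sits on C9 and a propyl chain on C1 in `CC(=O)[C:9]#[N+:2][S-:3].CCC[C:1]#[N:7]>>CCC[c:1]1[s:3][n:2][c:9](C(C)=O)[n:7]1`. C9 is triply bonded to N2, which bears the positive formal charge and carries S3 with the negative one. C1 is triply bonded to N7. The bonds that must form are C9-N7 and S3-C1. The product `CCCc1nc(C(C)=O)ns1` holds a five-membered ring, with the propyl chain and the acetyl group as its two substituents.

The step drawn here, read from left to right, is a 1,3-dipolar cycloaddition of a nitrile sulfide to a nitrile.

How high is the barrier of this step? Does it stay one number when the kind of energy changes, and from which starting point is it counted? A convention comes first: the level is ωB97M-V/def2-TZVP//B3LYP-D3(BJ)/def2-SVP in the gas phase and the energies are given in electronic energy, unless something else is named; a barrier is counted from the separated molecules. In that convention the saddle point carries a barrier of 6.2 kcal/mol in electronic energy above the separated molecules at ωB97M-V/def2-TZVP//B3LYP-D3(BJ)/def2-SVP in the gas phase.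

What becomes of that number as one kind of energy gives way to the next? The zero-point term brings a barrier of 7.2 kcal/mol in electronic energy with zero-point energy above the separated molecules at ωB97M-V/def2-TZVP//B3LYP-D3(BJ)/def2-SVP in the gas phase. Enthalpy brings a barrier of 6.7 kcal/mol in enthalpy above the separated molecules at ωB97M-V/def2-TZVP//B3LYP-D3(BJ)/def2-SVP in the gas phase.

Free energy comes next, and the step shows a barrier of 20.0 kcal/mol in free energy (harmonic, 1 atm) above the separated molecules at ωB97M-V/def2-TZVP//B3LYP-D3(BJ)/def2-SVP in the gas phase. The treatment of the low modes is a further choice, and with it the step carries a barrier of 20.7 kcal/mol in free energy (low modes after Grimme, 1 atm) above the separated molecules at ωB97M-V/def2-TZVP//B3LYP-D3(BJ)/def2-SVP in the gas phase.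

One choice remains. The standard state names the reference to which a free energy refers: a dissolved species is counted at unit molarity, a gas at its reference pressure. On the molar scale the step carries a barrier of 18.1 kcal/mol in free energy (harmonic, 1 M) above the separated molecules at ωB97M-V/def2-TZVP//B3LYP-D3(BJ)/def2-SVP in the gas phase. The low-mode treatment on that scale gives a barrier of 18.8 kcal/mol in free energy (low modes after Grimme, 1 M) above the separated molecules at ωB97M-V/def2-TZVP//B3LYP-D3(BJ)/def2-SVP in the gas phase.

Every barrier so far starts at the separated molecules. Yet the two partners also meet in a complex, the minimum at the reactant end of the path. How does the same saddle point stand from there? The calculation places it at a barrier of 14.4 kcal/mol in electronic energy above the complex of the two partners at ωB97M-V/def2-TZVP//B3LYP-D3(BJ)/def2-SVP in the gas phase. The count in free energy from that minimum comes to a barrier of 18.9 kcal/mol in free energy (harmonic, 1 M) above the complex of the two partners at ωB97M-V/def2-TZVP//B3LYP-D3(BJ)/def2-SVP in the gas phase.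

How far apart do the two zeros lie? Counted from the complex of the two partners the barrier in electronic energy at B3LYP-D3(BJ)/def2-SVP in the gas phase is 9.2 kcal/mol higher than counted from the separated molecules. Keep basis-set superposition in mind: with a double-zeta basis, partners that sit close use each other's basis functions, so the complex and the saddle point both come out a few kcal/mol too low relative to the separated molecules.

Where does the step lead? The path has a reaction energy in electronic energy between the minima at the two ends of the path at B3LYP-D3(BJ)/def2-SVP in the gas phase that comes to -41.9 kcal/mol. It also has a reaction energy in electronic energy between the minima at the two ends of the path at ωB97M-V/def2-TZVP//B3LYP-D3(BJ)/def2-SVP in the gas phase that comes to -49.8 kcal/mol.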